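Which bonds have to be made and broken in `C[C:8](/[CH:9]=[C:1](/c1cccc([N+](=O)[O-])c1)[CH:4]=[CH2:3])=[C:2]=O>>C[C:8]1=[CH:9][C:1](c2cccc([N+](=O)[O-])c2)=[CH:4][CH2:3][C:2]1=O`, and what becomes of C2 and C3?

As drawn, from left to right, this step is a six-electron ring closure of a dienylketene to a cyclohexa-2,4-dienone.

C2-C3 forms: that is the one new bond on the product side, and no bond is lost outright. On the left stands a single open-chain molecule, a ketene with a diene attached to it. C2 is its ketene carbon, bearing the oxygen and no hydrogen, and C3 is the methylene end of the chain, with two hydrogens and no substituent. These two carbons are the two ends of a stretch of six carbons, with C8, C9, C1 and C4 lying between them. On the right stands a single cyclic molecule, a six-membered ring ketone closed by the new bond, and no other molecule takes part on either side. In that product C2 is the carbonyl carbon and C3 is a ring methylene. Bond orders in the ring are also drawn differently from those in the chain. C2-C8 drops to a single bond, C9-C1 drops to a single bond, and C4-C3 drops to a single bond. C8-C9 rises to a double bond, and C1-C4 rises to a double bond. C8 carries a methyl group and C1 a meta-nitrophenyl group, while C9 and C4 carry one hydrogen each.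

Throughout this class one molecule becomes another; the two reaction energies told here are taken between the minima at the two ends of the path, as the product side's energy less the reactant side's; energies, geometries and harmonic frequencies alike come from B3LYP-D3(BJ)/def2-SVP, gas phase; 298.15 K, every species an ideal gas at 1 atm. In electronic energy the reaction energy is -32.4 kcal/mol, in free energy -29.7 kcal/mol: this step's correction comes to +2.7 kcal/mol. +1.9 kcal/mol is the entropy term by itself: with the count of molecules unchanged, translation carries over and rotation nearly so; beside the entropy term stands +0.8 kcal/mol of zero-point energy and thermal enthalpy. Taking every class together, over 550 computed steps in which one molecule becomes another, none larger than 23 non-hydrogen atoms, the median of the corrections is +0.7 kcal/mol and four in five fall between -1.8 kcal/mol and +3.6 kcal/mol; for any such step of a class not counted here: add 0.7 kcal/mol to its electronic reaction energy; margin 2.9 kcal/mol. In this one class 67 steps are counted: median correction +2.8 kcal/mol, four fifths of them between +2.4 kcal/mol and +3.3 kcal/mol; this step lies inside that range. For a further step of the class: add 2.8 kcal/mol to its electronic reaction energy to obtain the one in free energy; margin 0.5 kcal/mol (how far that range reaches from its median); the two margins come from how far the corrections scatter; the error of the level itself is in neither. This step by the coarser rule: -31.7 kcal/mol, against -29.7 kcal/mol from the calculation, a gap of 2.0 kcal/mol, inside that rule's margin of 2.9 kcal/mol. The class's rule on this step: -32.4 kcal/mol plus 2.8 kcal/mol gives -29.6 kcal/mol, 0.1 kcal/mol from the computed -29.7 kcal/mol, inside the class's margin of 0.5 kcal/mol; on this step the class's rule is the closer of the two.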